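In the step `[OH+]=C([CH:9]=[CH2:1])/[C:5](C(F)(F)F)=[CH:2]/C(F)(F)F>>OC1=[C:5](C(F)(F)F)[C@@H:2](C(F)(F)F)[CH2:1][CH+:9]1`, C5 and C2 each carry a trifluoromethyl group, C2 also carries one hydrogen, C9 carries one hydrogen, and C1, the methylene end of a vinyl group, carries two. The step drawn here, read from left to right, is a Nazarov cyclisation. The reactant `[CH2:1]=[CH:9]C(=[OH+])/[C:5](=[CH:2]/C(F)(F)F)C(F)(F)F` is a cation, with its formal positive charge drawn on oxygen. That oxygen bears one hydrogen and is double-bonded to a central carbon that has no label. The central carbon holds two arms. One is the vinyl group, attached through C9, which is double-bonded to C1. The other is attached through C5, which is double-bonded to C2, and the second trifluoromethyl group sits on C2. Read along its backbone, the cation is an open chain of five carbons: C1, C9, the central carbon, C5 and C2. C1 and C2 stand at the two ends of this chain, so a bond between them closes a ring. The new bond is C1-C2. In the same step, C1-C9 drops to a single bond and C5-C2 drops to a single bond. The product `OC1=[C:5](C(F)(F)F)[C@@H:2](C(F)(F)F)[CH2:1][CH+:9]1` has a new ring of five carbons. In it, C2 is a stereocentre bearing its hydrogen and its trifluoromethyl group, and C1 is a ring methylene. The central carbon now bears a hydroxyl group and a double bond to C5, which retains its trifluoromethyl group. The formal positive charge is drawn on C9, which bears one hydrogen. Geometries from B3LYP-D3(BJ)/def2-SVP; on them electronic energies in the gas phase, barriers from the reactant at its lowest located minimum. At B3LYP/def2-SVP this step's barrier is 18.2 kcal/mol, at B3LYP-D3(BJ)/def2-SVP 16.6 kcal/mol: a move by -1.6 kcal/mol. In its class, 130 steps computed alike, the same change comes to -1.5 kcal/mol in the median and to between -2.3 kcal/mol and -0.6 kcal/mol in eight of ten: this step lies inside that span. What to allow for on a next step of this class computed alike: 0.9 kcal/mol around the barrier at B3LYP/def2-SVP with the class's median added, as in eight of ten or more of these steps. This step's own sum, 16.7 kcal/mol, misses its barrier at B3LYP-D3(BJ)/def2-SVP by 0.1 kcal/mol: within the allowance; taken as it is, the barrier at B3LYP/def2-SVP misses that at B3LYP-D3(BJ)/def2-SVP by 1.6 kcal/mol; this step is one of the 130 steps counted.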